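`CC(=O)c1co[c:1]([N:7]=[N+:4]=[N-:6])[n:3]1`

Two groups stand on the five-membered ring of the reactant, a ring of three carbon atoms, one oxygen atom and one nitrogen atom. C1 lies between the ring oxygen and the ring nitrogen N3, and it carries the azide group, a chain of three nitrogen atoms in the order N7, N4, N6, with N7 bonded to C1 and N6 at the terminal position. As drawn, N4 bears a formal positive charge and N6 a formal negative charge. The acetyl group sits on the ring carbon bonded to N3, so it stands one bond away from a reacting atom. The remaining ring carbon carries a hydrogen atom and links the acetyl-bearing carbon to the ring oxygen.

The reaction as drawn is `CC(=O)c1co[c:1]([N:7]=[N+:4]=[N-:6])[n:3]1>>CC(=O)c1co[c:1]2[n:7][n:4][n:6][n:3]12`. As drawn, from left to right, this step is an azide-tetrazole ring closure. The drawing shows one bond that forms, N3-N6, and no bond that breaks. The product carries no formal charges and has two five-membered rings that share one bond. The shared bond is C1-N3. The new ring is built from C1 and the four nitrogen atoms N7, N4, N6 and N3, and the acetyl group stays on the old ring.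

Barriers are counted from the minimum at the reactant end of the path; unless something else is named they are given in electronic energy, in the gas phase, at B3LYP-D3(BJ)/def2-SVP. By bond order is meant the Wiberg bond order in the IAO basis. The path runs in one stage.

The bond to watch is N3-N6, between the ring nitrogen and the terminal atom of the azide group. 50% into the stretch of the path in which the bonds change, the electronic energy at B3LYP-D3(BJ)/def2-SVP in the gas phase stands at 30.4 kcal/mol above the minimum at the reactant end of the path; N3-N6 is 1.90 Å long (bond order 0.51). Where on the way to the N3-N6 bond does the transition state lie? The transition state lies at 55% of the stretch of the path in which the bonds change. How high is the barrier to closing N3-N6? For the N3-N6 closure the calculation gives a 30.5 kcal/mol barrier in electronic energy above the minimum at the reactant end of the path at B3LYP-D3(BJ)/def2-SVP in the gas phase, and beside it stands a 28.2 kcal/mol barrier in electronic energy above the minimum at the reactant end of the path at ωB97M-V/def2-TZVP//B3LYP-D3(BJ)/def2-SVP in the gas phase. How far has the change around N3-N6 come at the transition state? Judged by how far the bond change has come at the transition state, 46% (under 40% early, over 60% late), the transition state is central; the per cent of the stretch says where it lies on the way, which is another measure. At what point of the stretch is N3-N6 half changed? N3-N6 is half changed at 58% of the stretch of the path in which the bonds change.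

N3-N6 is again the bond to read. 100% into the stretch of the path in which the bonds change, the electronic energy at B3LYP-D3(BJ)/def2-SVP in the gas phase stands at 19.3 kcal/mol above the minimum at the reactant end of the path; N3-N6 is 1.41 Å long (bond order 1.11). At 100% of that stretch the path is not yet at its end: the energy there lies 2.9 kcal/mol above the minimum at the product end of the path. The calculation finds a reaction energy in electronic energy between the minima at the two ends of the path at B3LYP-D3(BJ)/def2-SVP in the gas phase that comes to 16.4 kcal/mol.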